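Let us start with what is drawn. On one side we have `[O-:3][N+:9]#[C:4]Cl`: a linear chain in which the carbon C4 carries a chlorine and is triply bonded to the positively charged N9, which in turn carries the negatively charged O3. On the other side we have `CC(=O)[C:7]1=[CH:8]C(=O)C=CC1=O`, a six-membered ring with two ring carbonyl groups. Its carbon C7 bears an acetyl group and sits next to one ring carbonyl, and C8 bears a hydrogen and sits next to the other ring carbonyl. To reach `CC(=O)[C@@:7]12C(=O)C=CC(=O)[C@@H:8]1[O:3][N:9]=[C:4]2Cl`, C4-C7 forms and O3-C8 forms. C4-N9 drops to a double bond and C7-C8 drops to a single bond. At the transition state the reacting atoms form a ring of five atoms, with a carbonyl group s-cis to the reacting C7-C8 double bond.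

What would one say with the structures alone? The forecaster reasoned that a double bond flanked by carbonyl groups and carrying an acetyl group should be an excellent partner for this dipole. It reasoned that the electronic barrier should therefore be small. The forecaster thought that making C7 a fully substituted carbon, with the chlorine nearby, should cost something in return. For the reaction energy, the forecaster argued that trading a weak dipole and a pi bond for two sigma bonds should release a great deal. It expected that release to be trimmed by the lost conjugation of the ring and of the acetyl group.

Now we need a convention for the energies: barriers are counted from the separated molecules; unless something else is named they are given in electronic energy, in the gas phase, at ωB97M-V/def2-TZVP//B3LYP-D3(BJ)/def2-SVP. For this saddle point the calculation gives a 4.6 kcal/mol barrier in electronic energy above the separated molecules at ωB97M-V/def2-TZVP//B3LYP-D3(BJ)/def2-SVP in the gas phase. On that height, the blind forecast of 12.0 kcal/mol for the barrier in electronic energy above the separated molecules at ωB97M-V/def2-TZVP//B3LYP-D3(BJ)/def2-SVP in the gas phase was 7.4 kcal/mol too high. The product side comes with a reaction energy in electronic energy between the separate, relaxed molecules of the two sides at ωB97M-V/def2-TZVP//B3LYP-D3(BJ)/def2-SVP in the gas phase that comes to -50.3 kcal/mol. The blind forecast of -35.0 kcal/mol for the reaction energy in electronic energy between the separate, relaxed molecules of the two sides at ωB97M-V/def2-TZVP//B3LYP-D3(BJ)/def2-SVP in the gas phase was 15.3 kcal/mol too high.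

So which number do we mean when we say the barrier? We walk through the kinds of energy one by one. With the vibrational ground level included, going from electronic energy to electronic energy with zero-point energy at B3LYP-D3(BJ)/def2-SVP in the gas phase moves the barrier, counted from the separated molecules, by 0.7 kcal/mol, which counts as about the same. For the thermal step, going from electronic energy to enthalpy at B3LYP-D3(BJ)/def2-SVP in the gas phase moves the barrier, counted from the separated molecules, by 0.2 kcal/mol, which counts as about the same. The free energy of activation is the free energy of the saddle point minus that of the starting molecules, and it is the quantity that enters a rate expression. For our saddle point we arrive at a 19.8 kcal/mol barrier in free energy (harmonic, 1 atm) above the separated molecules at ωB97M-V/def2-TZVP//B3LYP-D3(BJ)/def2-SVP in the gas phase. Treating the soft vibrations differently, we find an 18.7 kcal/mol barrier in free energy (low modes after Grimme, 1 atm) above the separated molecules at ωB97M-V/def2-TZVP//B3LYP-D3(BJ)/def2-SVP in the gas phase. Changing the standard state as well leaves us with a 16.8 kcal/mol barrier in free energy (low modes after Grimme, 1 M) above the separated molecules at ωB97M-V/def2-TZVP//B3LYP-D3(BJ)/def2-SVP in the gas phase.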